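`C[C:7]#[N+:8][S-:2].CO[C:3]#[CH:4]`

Read from the structures as drawn, the groups at the reacting atoms are a methyl group on C7, a methoxy group on C3 and a hydrogen on C4, and S2 is the end atom of its chain: `C[C:7]#[N+:8][S-:2].CO[C:3]#[CH:4]>>CO[c:3]1[c:7](C)[n:8][s:2][cH:4]1`. The step drawn here, read from left to right, is a 1,3-dipolar cycloaddition of a nitrile sulfide to an alkyne.

The nitrile sulfide `C[C:7]#[N+:8][S-:2]` is an open chain of the methyl carbon, C7, N8 and S2. C7 is triply bonded to N8, N8 is singly bonded to S2, and the drawing places a formal positive charge on N8 and a formal negative charge on S2. The two atoms that take up new bonds in this partner are the ends of the unit C7, N8, S2; N8 stands between them and takes up none. The alkyne `[CH:4]#[C:3]OC` has a carbon-carbon triple bond, C3-C4, with different ends. C3 is joined to the oxygen of the methoxy group. C4 is the terminal alkyne carbon and carries its hydrogen.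

The step joins these two molecules at both ends of each reacting unit. C7-C3 forms, a new carbon-carbon bond, and S2-C4 forms, a new sulfur-carbon bond. Two bonds form, and the drawing marks none as breaking: C7-N8 and C3-C4 are present on both sides, drawn triple on the left and as ring bonds on the right. The pairing as drawn brings the carbon with the methyl group next to the carbon with the methoxy group, and it attaches C4, with its hydrogen, to sulfur.

The product `CO[c:3]1[cH:4][s:2][n:8][c:7]1C` is a five-membered ring of C3, C7, N8, S2 and C4, and its drawing shows no formal charges. Its groups are the ones the reactants brought: methoxy on C3, methyl on C7, hydrogen on C4. N8 and S2 remain neighbours in the ring, as they were in the chain.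

Energies are electronic, at B3LYP-D3(BJ)/def2-SVP in the gas phase, counted from the complex of the two partners; how far a bond has come means the share made of its change in Wiberg bond order between the path's two ends. 12.9 kcal/mol is the barrier, -80.9 kcal/mol the reaction energy. The saddle point in numbers: C7-C3 2.26 Å (bond order 0.23) and S2-C4 2.84 Å (bond order 0.22). The 205 steps of its class, computed alike, have a median of 18% for how far the two forming bonds have come at the saddle point, and eight of ten lie between 16% and 20%; here it is 19% on the mean: this step lies at the upper edge of that span, within a point of its end. Halved at the median of their reaction energies, -75.4 kcal/mol, these steps show a median of 17% at the saddle points of the more downhill half and of 19% in the other half: in this class the bonds have come less far at the saddle points of the more downhill steps; this step is of the more downhill half. Beside two other classes computed alike, from the most downhill on, each with its median reaction energy and the median of how far the bonds have come at its saddle points: this step's own class, 205 steps: -75.4 kcal/mol, 18%; 342 steps of the kind a [2+2] cycloaddition of a ketene with a carbonyl compound to a beta-lactone: -30.7 kcal/mol, 34%; 508 steps of the kind a [1,5]-sigmatropic hydrogen shift: -3.4 kcal/mol, 49%. Within 2 points of the median of this step's class: there lie eight of ten or more of its steps, and so much a next step of the class has to allow for; less far the more downhill that next step is.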